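`CC(=O)OC[C:8](=[CH2:9])[CH-:6][N+:2]#[C:5]C`

Which bonds have to be made and broken between the labelled atoms C5, C9, C8, C6 and N2? Read them off the step as drawn: `CC(=O)OC[C:8](=[CH2:9])[CH-:6][N+:2]#[C:5]C>>CC(=O)OC[C:8]1=[CH:6][N:2]=[C:5](C)[CH2:9]1`. As drawn, from left to right, this step is a 1,5-electrocyclisation of a C-vinyl nitrile ylide. Start with the reactant, `[CH2:9]=[C:8]([CH-:6][N+:2]#[C:5]C)COC(C)=O`. What is it? It is an open chain with formal charges on two neighbouring atoms: C6 bears the negative charge and one hydrogen, and N2 bears the positive charge. N2 is joined to C6 on one side and, by a triple bond, to C5 on the other. C5 carries a methyl group. C6 is also bonded to C8 by a single bond, and C8 is joined to C9 by a double bond. C9 is a bare methylene end. C8 carries one further substituent, a methylene group linked through oxygen to an acetyl group, and that side chain is an ester.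

Where does the new bond go? C5 and C9 are the two ends of the run of atoms C5, N2, C6, C8, C9, so the new bond C5-C9 closes a ring of five atoms. What happens to the bonds in between? No bond breaks outright. C8-C9 drops to a single bond, C6-C8 rises to a double bond, and C5-N2 goes from a triple bond to a double bond. The product, `CC(=O)OC[C:8]1=[CH:6][N:2]=[C:5](C)[CH2:9]1`, is a neutral ring: the formal charges on C6 and N2 are gone, C5 bears its methyl group and the new bond to C9, and C9 is now a ring methylene.

Electronic energies in the gas phase, barriers from the reactant at its lowest located minimum; both levels on geometries from B3LYP-D3(BJ)/def2-SVP. From M06-2X/def2-TZVP to ωB97M-V/def2-TZVP this step's barrier goes from 15.7 kcal/mol to 12.5 kcal/mol: by -3.2 kcal/mol. The 65 steps of its class computed alike show -2.8 kcal/mol in the median for that change, eight of ten between -3.2 kcal/mol and -2.6 kcal/mol: this step lies at the lower edge of that span. A next step of this class computed alike: its barrier at M06-2X/def2-TZVP plus the class's median, give or take 0.4 kcal/mol, is what to expect at ωB97M-V/def2-TZVP: it held in eight of ten or more of these steps. For this step too the sum came within the allowance: 12.9 kcal/mol, 0.4 kcal/mol from its barrier at ωB97M-V/def2-TZVP; taken as it is, the barrier at M06-2X/def2-TZVP misses that at ωB97M-V/def2-TZVP by 3.2 kcal/mol; this step is itself among the 65 steps counted.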